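`COC(=O)[C:1]1=[CH:7]C[CH:3]=[CH:4]1.C1COC([CH:2]=[O:9])O1`

Notes to self, hetero case. Start with the drawing. The ester group sits on C1, and C1 is bonded to C7 and C4 inside a five-membered carbon ring. C7 is double-bonded to C1 and C3 to C4, and an unlabelled methylene links C7 to C3. On the other partner, C2 is the aldehyde carbon, double-bonded to O9, and it carries a five-membered ring with two oxygens. The step as drawn: `COC(=O)[C:1]1=[CH:7]C[CH:3]=[CH:4]1.C1COC([CH:2]=[O:9])O1>>COC(=O)[C:1]1=[CH:4][C@H:3]2C[C@@H:7]1[C@H:2](C1OCCO1)[O:9]2`.

The step drawn here, read from left to right, is a hetero-Diels-Alder reaction of a diene with a heterodienophile.

Two bonds form: C7-C2 and C3-O9. C7-C1, C4-C3 and C2-O9 each drop to a single bond, and C1-C4 rises to a double bond. At the transition state the reacting atoms form a ring of six atoms, on an exo path.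

How high should this be? The forecaster reasoned that the ester group would pull electron density out of the diene. That would be the wrong sense for an electron-poor carbonyl partner. The forecaster argued that the acetal carbon beside C2 would withdraw inductively too. It judged that neither partner was activated in a complementary way and that the orbital gap would be wide. The barrier should then stand above that of an ordinary all-carbon cycloaddition.

And the overall energy? The forecaster reasoned that a carbonyl pi bond was stronger than an alkene pi bond. Trading it for the two new sigma bonds should gain less than in a carbon-only cycloaddition. The bridged product should cost something as well, and the step was expected to run downhill.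

Now the numbers. For all that comes next, unless the sentence names something else, read every energy as electronic energy at ωB97M-V/def2-TZVP on geometries from B3LYP-D3(BJ)/def2-SVP in the gas phase and every barrier as measured from the separated molecules. In the calculation the step needs a barrier that comes to 15.9 kcal/mol in electronic energy above the separated molecules at ωB97M-V/def2-TZVP//B3LYP-D3(BJ)/def2-SVP in the gas phase. On this height, the blind forecast of 27.0 kcal/mol for the barrier in electronic energy above the separated molecules at ωB97M-V/def2-TZVP//B3LYP-D3(BJ)/def2-SVP in the gas phase lies 11.1 kcal/mol over the calculated value.

So far the zero has been the separated molecules. The complex of the two partners is a starting point of its own, and from there the same saddle point has a barrier that comes to 23.1 kcal/mol in electronic energy above the complex of the two partners at ωB97M-V/def2-TZVP//B3LYP-D3(BJ)/def2-SVP in the gas phase.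

How far apart do the two zeros lie on the geometries' own level? Counted from the complex of the two partners the barrier in electronic energy at B3LYP-D3(BJ)/def2-SVP in the gas phase is 10.0 kcal/mol higher than counted from the separated molecules. One caution: in a basis of this size each partner borrows the other's basis functions once the two are close, which lowers the complex and the transition state by a few kcal/mol against the separated molecules (basis-set superposition).

Next, the same geometries at other levels. Side by side, the barrier in electronic energy above the separated molecules in the gas phase, always with the saddle point and the minima on both sides as optimised at B3LYP-D3(BJ)/def2-SVP, comes to 10.2 kcal/mol at B3LYP-D3(BJ)/def2-SVP, 15.1 kcal/mol at M06-2X/6-311+G(d,p), 7.4 kcal/mol at PBE0-D3(BJ)/def2-SVP, 16.0 kcal/mol at ωB97X-D/6-311+G(d,p) and 15.9 kcal/mol at ωB97M-V/def2-TZVP. Shift by shift, going from B3LYP-D3(BJ)/def2-SVP to M06-2X/6-311+G(d,p)//B3LYP-D3(BJ)/def2-SVP, in electronic energy in the gas phase, raises the barrier, counted from the separated molecules, by 4.9 kcal/mol. In the same way, going from B3LYP-D3(BJ)/def2-SVP to ωB97X-D/6-311+G(d,p)//B3LYP-D3(BJ)/def2-SVP, in electronic energy in the gas phase, raises the barrier, counted from the separated molecules, by 5.8 kcal/mol. For the third functional, going from B3LYP-D3(BJ)/def2-SVP to PBE0-D3(BJ)/def2-SVP//B3LYP-D3(BJ)/def2-SVP, in electronic energy in the gas phase, lowers the barrier, counted from the separated molecules, by 2.8 kcal/mol.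

Where does the step lead? The path ends with a reaction energy of -10.1 kcal/mol in electronic energy between the minima at the two ends of the path at ωB97M-V/def2-TZVP//B3LYP-D3(BJ)/def2-SVP in the gas phase. It also shows a reaction energy of -6.4 kcal/mol in electronic energy between the minima at the two ends of the path at B3LYP-D3(BJ)/def2-SVP in the gas phase. The step has a reaction energy of -17.3 kcal/mol in electronic energy between the separate, relaxed molecules of the two sides at ωB97M-V/def2-TZVP//B3LYP-D3(BJ)/def2-SVP in the gas phase. The blind forecast of -17.0 kcal/mol for the reaction energy in electronic energy between the separate, relaxed molecules of the two sides at ωB97M-V/def2-TZVP//B3LYP-D3(BJ)/def2-SVP in the gas phase lies 0.3 kcal/mol over the calculated value and counts as a hit.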